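What can be read off the drawing alone? The reactant `C[c:9]1[nH][n:4][cH:3][c:1]1N` is a five-membered ring with two adjacent nitrogen atoms. C9 carries a methyl group and sits next to the ring nitrogen that bears hydrogen. C1 carries an amino group and lies between C9 and C3. C3 bears a hydrogen and is joined to N4, the ring nitrogen without hydrogen. In the product `C[C@@:9]12N[N:4]1[CH:3]=[C:1]2N` the bond C9-N4 forms across the ring. C9 is then shared by a three-membered ring, made of C9, N4 and the nitrogen that bears hydrogen, and a four-membered ring, made of C9, C1, C3 and N4. No bond of the drawing breaks.

What would one make of this without a computer? The forecaster reasoned that the flat delocalized ring would have to give up all of its stabilization. It thought that the fused small rings of the product should be costly, and that the methyl and amino groups would offer scant help. The forecaster concluded that the product should lie high above the reactant, so the transition state was expected to come late. The forecaster argued that only one bond is made and that no hidden second event should appear, so a path in one continuous stage was expected. The barrier was expected to exceed the reaction energy.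

Any answer in numbers needs conventions. For all that comes next, energies are given in electronic energy at B3LYP-D3(BJ)/def2-SVP in the gas phase, unless something else is named, and a barrier is counted from the minimum at the reactant end of the path. For the bonds, bond orders are Wiberg bond orders in the IAO basis.

Where on the path does the top lie? According to the calculation, the transition state lies at 19% of the stretch of the path in which the bonds change. On the position: the blind forecast that the transition state would be late does not hold: judged by how far the bond changes have come, the transition state is early.

How does the cross-ring contact stand just past the top? The calculation gives a point there: 22% into the stretch of the path in which the bonds change, the electronic energy at B3LYP-D3(BJ)/def2-SVP in the gas phase stands at 109.8 kcal/mol above the minimum at the reactant end of the path; C9-N4 is 1.90 Å long (bond order 0.49).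

What remains to be seen is the closed three-membered ring near the product end. Here the calculation finds that 92% into that stretch the energy stands at 89.8 kcal/mol; C9-N4 is 1.58 Å long (bond order 0.89).

Does the path show any second event on the way? On its shape: the blind forecast that the path would run in one stage holds: the path has a single stage.

How high is the top, then? The calculation gives a barrier of 109.9 kcal/mol in electronic energy above the minimum at the reactant end of the path at B3LYP-D3(BJ)/def2-SVP in the gas phase. A second level on the same geometry gives a barrier of 104.3 kcal/mol in electronic energy above the minimum at the reactant end of the path at ωB97M-V/def2-TZVP//B3LYP-D3(BJ)/def2-SVP in the gas phase. On the height: the blind forecast of 70.0 kcal/mol for the barrier in electronic energy above the minimum at the reactant end of the path at B3LYP-D3(BJ)/def2-SVP in the gas phase came out 39.9 kcal/mol too low.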